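Seeing `c1cc(cc(Cl)c1)S(Cc1nc2ccsc2c(n1)-c1ccn[c:9]([Cl:5])c1)(=O)=O.Fc1cc[c:6]([O-:1])cc1>>C(S(=O)(=O)c1cccc(Cl)c1)c1nc2c(scc2)c(-c2ccn[c:9](c2)[O:1][c:6]2ccc(cc2)F)n1.[Cl-:5]`, the forecaster judged chlorine a modest leaving group in the gas phase, on a ring that it thought activated only by one nitrogen and a remote acceptor. As drawn, the step is an attack by an anion on a halogen-bearing aromatic carbon. On the drawing C9-O1 forms and C9-Cl5 breaks, with chloride as the second product.

The forecaster reasoned that the ring nitrogen next to C9 would take much of the negative charge. It reasoned that the fused ring system would withdraw electrons inductively and that the distant sulfone would add a field effect. It judged the phenoxide a delocalized, fairly weak nucleophile. The forecaster expected the two partners to be strongly bound to each other, with the anion near the methylene beside the sulfone and near ring hydrogens. It reasoned that some of this binding would be given up when the oxygen moves to C9, so it expected a real barrier despite the bare anion.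

The forecaster argued that phenoxide and chloride were leaving groups of broadly comparable quality, which is probably mistaken, as chloride is a much weaker base and normally leaves more readily. It expected a saddle point near the adduct, with the oxygen bond made to a great extent. It thought chlorine large and fairly ready to leave, so the stretch of C9-Cl5 should be clear but short of a full departure.

Now we put the calculation on the board. Behind coordinates and energies stands OrbMol v2, which is a neural network potential. The measure is gas-phase electronic energy, from the complex of the two partners.

How high is the climb? We arrive at a barrier that comes to 20.1 kcal/mol. The blind forecast of 18.0 kcal/mol for the barrier ended up 2.1 kcal/mol too low. Next comes a reaction energy of -13.9 kcal/mol between the two end minima, the products lying together as one complex. The start is one located arrangement of the partners, in one conformer, which need not be the lowest.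

Now we look at the saddle point itself. Wiberg bond orders and charges were computed with GFN2-xTB. The computed bonds come out as C9-O1 with a bond order of 0.48 in the transition state, C9-Cl5 with a bond order of 0.88 and C6-O1 with a bond order of 1.18.

We turn to the bond to chlorine. Here we have C9-Cl5 at 1.75 Å in the path's first minimum and C9-Cl5 at 1.80 Å at the transition state. The forecast of 2.10 Å for C9-Cl5 lay 0.30 Å too long.

Now the bond to oxygen. Here we have C9-O1 measuring 1.36 Å in the path's last minimum and C9-O1 at 1.77 Å in the transition structure. The guess of 1.80 Å for C9-O1 proved 0.03 Å too long. The potential mimics ωB97M-V in def2-TZVPD. The energy of the saddle point was lowered by three tenths of a kcal/mol, to agree with DFT on like steps.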